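Notes to self on one fragmentation step: a blind forecast, then the calculation. What the forecaster could see: the drawn structures, the list of bonds that change, the level and the medium. What it did not see: any number from the calculation.

The step is `[H]/N=[CH:3]/[O:7][CH2:1][C:6]#[N:5]>>[NH:5]=[C:6]=[CH2:1].N=[C:3]=[O:7]`. The reactant `[H]/N=[CH:3]/[O:7][CH2:1][C:6]#[N:5]` is a single molecule, and the product side holds `[CH2:1]=[C:6]=[NH:5]` and `N=[C:3]=[O:7]`. Reading the labels: C3 carries H3, an imine nitrogen and O7. O7 is bonded to the methylene carbon C1, C1 to C6, and C6 is the carbon of the cyano group with N5 as its nitrogen. Three bonds are made or lost as drawn. N5-H3 forms. C3-H3 breaks. O7-C1 breaks. The reacting atoms C3, O7, C1, C6, N5 and H3 make a ring of six atoms at the transition state.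

Now the forecast, in short. The forecaster reasoned that H3 sits on a carbon whose bond to hydrogen is strong and unactivated, so that cleaving it should be the expensive part. It reasoned that the nitrogen of the cyano group would be a poor acceptor for a hydrogen, and that the cyano group would have to bend a good deal before it could take H3. The forecaster thought that the neighbouring cyano group would help the carbon-oxygen bond to break only mildly. The forecaster judged that one product would be high in energy, so it expected the step to cost energy overall. The forecaster concluded that the barrier should be high and that the transition state should be late. It pictured H3 already near the nitrogen, with the new bond expected to be somewhat stretched against a normal one. It expected the carbon-oxygen bond to be substantially stretched as well.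

Bond orders (Wiberg, IAO basis) and IAO charges are ours, at B3LYP-D3(BJ)/def2-SVP on the geometries of the data set of Grambow, Pattanaik and Green, as is any energy named at that level. The saddle point and the energies at ωB97X-D3/def2-TZVP are that set's own: electronic energies with zero-point energy in the gas phase, each side as the set optimised it, the molecules of a side together as one complex. The set checked that the motion of the imaginary mode fits the bonds that change, and it reports no path followed down from the saddle point.

Geometry before energies. For reference, the calculation gives C3-H3 measuring 1.09 Å in the reactant and O7-C1 measuring 1.42 Å. At the saddle point it gives lengths of 1.31 Å for N5-H3 and 1.31 Å for C3-H3 and 1.99 Å for O7-C1 at the transition state. On the product side the new bond to hydrogen appears as N5-H3 measuring 1.02 Å in the products' complex.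

Next the bond orders, which say how much bonding each contact carries at the saddle point. For the hydrogen the calculation gives an N5-H3 bond order of 0.43 at the transition state and a C3-H3 bond order of 0.47. For the carbon-oxygen bond it gives an O7-C1 bond order of 0.38. Setting two of these side by side: the bond order of O7-C1 at the transition state, 0.38, is smaller than that of C3-H3, 0.47. The three other bonds of the ring show a C3-O7 bond order of 1.49 at the transition state, a C1-C6 bond order of 1.47 and a C6-N5 bond order of 2.33.

How far has each bond come in its own change? For the two bonds to H3: N5-H3 stands at 50% of its change in bond order, and C3-H3 stands at 49% of its change in bond order. For the third bond: O7-C1 stands at 59% of its change in bond order. As one figure for the saddle point: on average the three forming and breaking bonds stand at 53% of their change in bond order.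

A quick look at the charges, to see what kind of hydrogen this is. The calculation puts 0.13 e on H3 in the reactant and 0.16 e on H3 at the transition state. For the receiving nitrogen it gives -0.21 e on N5 in the reactant and -0.24 e on N5 at the transition state. For the methylene carbon it gives -0.08 e on C1 in the reactant and -0.17 e on C1 at the transition state.

Then the energies. The calculation gives a barrier of 68.4 kcal/mol above the reactant. Between the two sides it gives a 0.8 kcal/mol reaction energy. For the back reaction it gives a reverse barrier above the products' complex that comes to 67.6 kcal/mol.

The verdicts, item by item. On the new bond to hydrogen: the blind forecast of 1.32 Å for N5-H3 at the transition state came out 0.01 Å too long, which counts as a hit. On the breaking carbon-oxygen bond: the forecast of 2.00 Å for O7-C1 came out 0.01 Å too long, which counts as a hit. On the position of the saddle point: the blind forecast that the transition state would be late does not hold: this is a central transition state. On the height of the barrier: the blind forecast of 49.0 kcal/mol for the barrier came out 19.4 kcal/mol too low.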